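Which bonds change, between which atoms, and how high is the barrier in the step `O=c1o[cH:8][cH:6][cH:2][c:7]1F.O=[N+]([O-])c1ccc([C:1]#[CH:5])cc1>>O=C1O[C@@H:8]2[CH:6]=[CH:2][C@@:7]1(F)[C:1](c1ccc([N+](=O)[O-])cc1)=[CH:5]2`?

The step drawn here, read from left to right, is a Diels-Alder reaction of a 2-pyrone with an alkyne.

In the pyrone, a six-membered ring, C7 carries the fluorine and stands next to the carbonyl carbon. C8, at the other end of the four-carbon run C7, C2, C6, C8, carries one hydrogen and stands next to the ring oxygen. C2 and C6 carry one hydrogen each. The carbonyl carbon and the ring oxygen are bonded to each other and complete the ring between C7 and C8. In the alkyne, C1 carries a benzene ring with a nitro group para to the triple bond, and C5 is the terminal carbon with its one hydrogen.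

Two bonds form. C7-C1 joins the fluorine-bearing carbon of the pyrone to the aryl-bearing carbon of the alkyne, and C8-C5 joins the pyrone carbon next to the ring oxygen to the terminal alkyne carbon. No bond breaks. Within the pyrone ring, C7-C2 drops to a single bond, C6-C8 drops to a single bond and C2-C6 rises to a double bond. C1-C5, triple in the alkyne, is a double bond in the product.

The product holds a new six-membered carbocycle, made of C7, C1, C5, C8, C6 and C2, and the carbonyl carbon and ring oxygen span C7 and C8 as a two-atom bridge. C7 now bears the fluorine, the carbonyl carbon, C2 and C1; C8 bears its hydrogen, the ring oxygen, C6 and C5.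

The geometries come from B3LYP-D3(BJ)/def2-SVP; the barriers, electronic energies in the gas phase, count from the separated molecules. -0.3 kcal/mol: by so much this step's barrier moves from M06-2X/def2-TZVP, 20.9 kcal/mol, to ωB97M-V/def2-TZVP, 20.6 kcal/mol. Eight of ten of the 163 steps of its class computed alike show a move between -1.0 kcal/mol and -0.1 kcal/mol, with a median of -0.5 kcal/mol: this step lies inside that span. A small median move, -0.5 kcal/mol: what counts on a next step of this class computed alike is the allowance, 0.5 kcal/mol around the barrier at M06-2X/def2-TZVP with the median added: it held in eight of ten or more of these steps. For this step too the sum came within the allowance: 20.4 kcal/mol, 0.2 kcal/mol from its barrier at ωB97M-V/def2-TZVP; without the median added the miss is 0.3 kcal/mol; this step is itself among the 163 steps counted.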